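Which bonds change here? Look at the step: `[Au+:2]<-1(<-[C:1](c2c(nc(n([C@@H]3O[C@H](CO)[C@H]4O[C@H]43)c2)=O)[NH2:4])#[C:3]1C)<-[P:5](C)(c1ccccc1)C>>[Au:2]([C:1]1=[C:3]([NH2+:4]c2nc(=O)n(cc21)[C@@H]1O[C@@H]([C@@H]2[C@H]1O2)CO)C)<-[P:5](C)(c1ccccc1)C`. As the drawing has it, C3-N4 forms while Au2-C3 breaks. What happens here is the closure of a five-membered ring by a neighbouring heteroatom on a gold-bound alkyne. In the drawing, C1 and C3 are the alkyne carbons, C3 carries a methyl group, C1 is bonded to the pyrimidinone ring, and N4 is the amino nitrogen on the adjacent ring carbon, while the sugar with its epoxide sits on the ring nitrogen. OrbMol v2 (a neural network potential) produced the structures and energies. What sits on the metal? The ligands on Au2 at the start include dimethylphenylphosphine, and the alkyne C1-C3 is held there too. An arrow shows a ligand atom that lends electrons to the metal, and arrows from neighbouring carbons stand for one side-on hold. The whole is a singly charged cation, treated without a counterion.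

The forecaster saw the drawing, the kind of step, the method and a note on the starting form, and no number. The forecaster read the phosphine as a strong, compact donor that left the gold only a moderate electrophile, with little to hinder its slippage toward C1. N4 looked like a poor nucleophile, its lone pair delocalised into the electron-poor pyrimidinone ring, and the endo closure across a rigid ring seemed to strain the angle of approach. The methyl group on C3 was taken to add slight hindrance while helping to carry developing positive charge. The product kept a strong gold-vinyl bond at C1 and was mistakenly thought to gain an aromatic ring (the new ring is not aromatic, as its tetrahedral N4 has no lone pair), yet the forecaster judged the charge left on a ring ammonium nitrogen, with no base to take a proton, to be costly, and called the step uphill, with the sugar and epoxide as spectators. The forecaster reasoned that an uphill step implied a late saddle point, with C3-N4 well advanced and the gold far slipped toward C1.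

What did the calculation find? In the first minimum Au2-C3 is 2.29 Å, at the saddle point 2.82 Å, in the second minimum 3.09 Å. C3-N4 moves from 2.24 Å at the transition state to 1.52 Å in the second minimum. How does the gold settle on C1? Au2-C1 moves from 2.30 Å through 2.10 Å at the saddle to 2.06 Å. C1-C3 moves from 1.23 Å in the first minimum to 1.27 Å at the saddle point and to 1.34 Å in the second minimum. The angle Au2-C1-C3 reads 111° at the saddle point, against 74° in the first minimum and 129° in the second minimum. The angle P5-Au2-C1 moves from 175° at the saddle point to 177° in the second minimum. Now hold the forecast against these distances. For C3-N4 at the saddle point the forecast stood at 1.82 Å, 0.42 Å too short, and the guess for Au2-C3 at the saddle, 2.80 Å, lay 0.02 Å too short.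

OrbMol v2 was fitted to ωB97M-V/def2-TZVPD, and a small network trained at this level on similar steps corrected the electronic energies. The electronic energies hold no zero-point energy. Numbers mean gas-phase electronic energy, counted from the first minimum. The step passes over a 20.5 kcal/mol barrier. A single starting conformer underlies the barrier. The end lies 1.1 kcal/mol above the start, and from that you read off 19.4 kcal/mol for the reverse step. How did the forecast do on the energies? The forecast of 29.0 kcal/mol for the barrier proved 8.5 kcal/mol too high. The forecast of 16.0 kcal/mol for end minus start turned out 14.9 kcal/mol too high.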